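At the reactant end of the path, before any bond has started to change, two separate molecules face each other, and the step as drawn is `CC(=O)[N-:9]/[N+:2](C)=[N:6]/C.C1COC([C:3]#[CH:1])O1>>CC(=O)[N:9]1[N:2](C)[N:6](C)[C:3](C2OCCO2)=[CH:1]1`. The step drawn here, read from left to right, is a 1,3-dipolar cycloaddition of an azimine to an alkyne.

The azimine is `CC(=O)[N-:9]/[N+:2](C)=[N:6]/C`. Its reacting part is an open chain of three nitrogen atoms, N9, N2 and N6, with N2 in the centre. N9 stands at one end of the chain; it carries the formal negative charge and an acetyl group, whose carbonyl carbon is bonded directly to it. N2 carries the formal positive charge and a methyl group. N6 stands at the other end, joined to N2 by the drawn double bond, and it carries a methyl group of its own.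

The alkyne is `C1COC([C:3]#[CH:1])O1`. Its reacting part is the triple bond C3-C1. C1 is the end of the carbon chain and carries one hydrogen atom. C3 carries a cyclic acetal group, attached through the acetal carbon. That group is a saturated ring of five atoms, two of them oxygen and three of them carbon, and the acetal carbon stands between the two oxygen atoms.

Two bonds form in this step: N6-C3 and N9-C1. The first of these names joins the methyl-bearing end of the nitrogen chain to the carbon that bears the acetal group. The second joins the acetyl-bearing end of the chain to the carbon that bears the hydrogen atom. N6-N2 drops to a single bond. C3-C1 drops from a triple to a double bond. No bond breaks as drawn.

The product is `CC(=O)[N:9]1[N:2](C)[N:6](C)[C:3](C2OCCO2)=[CH:1]1`. It holds a new ring of five atoms, three of them nitrogen and two of them carbon, and it carries no formal charges. In this ring the three nitrogen atoms stand in an unbroken row, and the two carbon atoms are joined by the double bond. The acetyl group, the two methyl groups and the acetal ring come through the step unchanged as drawn, each on the atom that carried it in the reactants.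

Counted from the complex of the two partners, the energies are electronic, at B3LYP-D3(BJ)/def2-SVP in the gas phase; how far a bond has come is measured by the share made of its change in Wiberg bond order from end to end of the path. 15.5 kcal/mol up to the saddle point, -50.7 kcal/mol from end to end of the path. The saddle point has N6-C3 at 2.24 Å (bond order 0.30) and N9-C1 at 2.06 Å (bond order 0.36). The 158 steps of its class, computed alike, have a median of 30% for how far the two forming bonds have come at the saddle point, and eight of ten lie between 28% and 32%; here it is 30% on the mean: this step lies inside that span. These steps split at their median reaction energy, -51.5 kcal/mol: the more downhill half has its saddle points at a median of 29%, the other half at 30%: within a point of each other: in this class the two halves do not part; this step is of the less downhill half. Three classes computed alike, in the order of their median reaction energies, each with that median and with the median of how far the bonds have come at its saddle points: this step's own class, 158 steps: -51.5 kcal/mol, 30%; 68 steps of the kind a [2+2] cycloaddition of two ketenes to a cyclobutane-1,3-dione: -27.8 kcal/mol, 39%; 408 steps of the kind a cheletropic loss of sulfur dioxide from a 3-sulfolene to a diene: +1.1 kcal/mol, 54%. In this step's class the bonds have come within 2 points of the class's median in eight of ten or more of the steps: so much to allow for on a next step of the class. At the more reliable ωB97M-V/def2-TZVP the median reaction energy for the cheletropic loss of sulfur dioxide from a 3-sulfolene to a diene would be about +14 kcal/mol in place of +1.1 kcal/mol.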